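`CC(C)(C)[C@@H:1]1[CH:4]=[CH:8][CH2:9][S:3]1(=O)=O>>CC(C)(C)/[CH:1]=[CH:4]/[CH:8]=[CH2:9].O=[S:3]=O`

`CO[C@H:1]1[CH:4]=[CH:8][CH2:9][S:3]1(=O)=O>>CO/[CH:1]=[CH:4]/[CH:8]=[CH2:9].O=[S:3]=O`

Read from left to right, both reactions drawn here are of one class: each is a cheletropic loss of sulfur dioxide from a 3-sulfolene to a diene.

What stays the same in both reactions is the ring and the set of bonds that change in it. Each reactant holds a ring of five members, four carbons and one sulfur, and that sulfur carries two doubly bonded oxygens. The ring runs from C1 through C4, C8 and C9 to S3 and back to C1, with a double bond between C4 and C8 and a methylene group at C9. In the tert-butyl member and in the methoxy member alike, C1-S3 and C9-S3 break. Within the carbon chain, C1-C4 rises to a double bond, C8-C9 rises to a double bond, and C4-C8 drops to a single bond. The one group that is changed stands on C1, which also bears a hydrogen: a tert-butyl group, joined through its central carbon, in one member, and a methoxy group, joined through its oxygen, in the other. It therefore sits directly on a reacting atom. The products of each reaction are sulfur dioxide, which holds S3 and its two oxygens, and an open-chain diene, with the changed group on its end carbon C1 and a methylene end at C9.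

The kind of energy and the medium stay the same throughout: electronic energy, in the gas phase; which barrier is the lower is said only for gaps over 1.0 kcal/mol; a barrier means, for both members, the height above the reactant at its lowest located minimum; the energies at both levels rest on the geometries optimised at B3LYP-D3(BJ)/def2-SVP.

For the tert-butyl member the barrier at B3LYP-D3(BJ)/def2-SVP is 18.3 kcal/mol, for the methoxy member it is 12.6 kcal/mol; the gap is 5.7 kcal/mol, and the lower barrier is the methoxy member's.

At ωB97M-V/def2-TZVP the barrier is 31.0 kcal/mol for the tert-butyl member and 26.0 kcal/mol for the methoxy member; between the two lies a gap of 5.0 kcal/mol, the methoxy member being the lower.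

The barriers move by +12.7 kcal/mol for the tert-butyl member and by +13.4 kcal/mol for the methoxy member between B3LYP-D3(BJ)/def2-SVP and ωB97M-V/def2-TZVP; the gap between the two, counted as the methoxy member's barrier less the tert-butyl member's, changes from -5.7 kcal/mol to -5.0 kcal/mol, by 0.7 kcal/mol.

Over 397 counted pairs, made of 293 reactions of this class, the median size of a barrier's move is 13.9 kcal/mol, that of a gap's move 0.6 kcal/mol; 1.1 kcal/mol or less is the move of eight gaps in ten; where the gap is called at B3LYP-D3(BJ)/def2-SVP, in 225 pairs, the order holds at ωB97M-V/def2-TZVP in 188, turns in none and is too close to call in 37; this pair is among those counted.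

Turning to a further pair of the class, carry the gap over from B3LYP-D3(BJ)/def2-SVP to ωB97M-V/def2-TZVP unchanged and allow 1.1 kcal/mol, which covers eight cases of ten; a barrier by itself moves by 13.9 kcal/mol in the median, at least twice as far as a gap (0.6 kcal/mol); these numbers are on the change of level alone, not on how true either level is.

For this pair the gap's move is 0.7 kcal/mol: within the 1.1 kcal/mol that covers eight cases of ten; the methoxy member has the lower barrier at B3LYP-D3(BJ)/def2-SVP and at ωB97M-V/def2-TZVP alike: the order holds.

How often such an estimate holds was counted on some computed cases of the class; for further cases it may hold less often.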